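Could you take me through what happens when these two molecules react, `N1(CCC(CC1)c1nc(-c2ccc(cc2)F)no1)C(=O)NC[C:7]#[CH:4].[N:2](=[N+:3]=[N-:1])Cc1ccc(F)cc1>>o1nc(nc1C1CCN(C(=O)NC[c:7]2[cH:4][n:2](Cc3ccc(F)cc3)[n:3][n:1]2)CC1)-c1ccc(cc1)F`, and how much it costs?

Gladly. Let us begin with what the drawing tells you about the reacting atoms. In the substrate, C4 and C7 are joined by a triple bond. C4 is the terminal carbon and carries one hydrogen. C7 is the internal carbon and carries a methylene group, and that methylene links it to the urea nitrogen. The piperidine ring, the oxadiazole and the fluorophenyl group all sit beyond that urea. In the fluorobenzyl azide, N2 carries the fluorobenzyl methylene, N3 is the central nitrogen and N1 is the terminal one. Now compare the two sides of the arrow. C4-N2 forms and C7-N1 forms, and in the product C4, C7, N1, N2 and N3 make up one ring.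

The reaction is a cycloaddition of an azide to a terminal alkyne that gives the 1,4-triazole.

What could be guessed from the drawing? A forecaster tried this for us. The forecaster saw the drawings, the changing bonds, the method and what was asked, and no number. It reasoned that neither partner was strongly activated. The forecaster judged the fluorine and the oxadiazole too remote to matter directly. It thought the main cost would be bending both partners, the azide away from linearity and the alkyne at both carbons. The forecaster expected both forming bonds to be long at the saddle point and only mildly unequal. It reasoned that C4 was unhindered and that N2 carried the larger share of the electron density, so C4-N2 should be the shorter bond. The forecaster reasoned that C7 bore the substituent, so C7-N1 should be the longer one. The energies and structures stem from OrbMol v2, a neural network potential. The potential approximates ωB97M-V with def2-TZVPD. A small network taught on like steps at the potential's target DFT level corrected both geometries and energies.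

Now look at the saddle point. The computed structure has lengths of 2.13 Å for C4-N2 and 2.23 Å for C7-N1 at the saddle point. The guess of 2.14 Å for C4-N2 lay 0.01 Å too long. The forecast of 2.24 Å for C7-N1 proved 0.01 Å too long. For comparison, the product ring has C4-N2 of length 1.35 Å at the product end of the path and a C7-N1 distance of 1.36 Å at the end of the path.

How far have the bonds changed at the transition state? GFN2-xTB gave both the charges and the Wiberg bond orders. The two new bonds show a bond order of 0.25 for C4-N2 at the saddle point and a bond order of 0.24 for C7-N1. In the same picture, the bonds of the alkyne and the azide have a bond order of 2.59 for C4-C7, a bond order of 1.49 for N2-N3 and a bond order of 2.07 for N3-N1.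

That leaves your question of cost. Gas-phase electronic energy is meant, counted from the partners' complex. For this step, the calculation arrives at a barrier that comes to 26.7 kcal/mol. The blind guess of 22.0 kcal/mol for the barrier turned out 4.7 kcal/mol too low. The energy balance of the whole step is a -69.8 kcal/mol reaction energy from the first minimum to the last. Only one starting conformer and arrangement of the partners was followed.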